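`O=[C:3]1[CH2:9]/[C:7](=C\OC(F)(F)F)[O:8]1>>O=[C:3]=[O:8].FC(F)(F)OC=[C:7]=[CH2:9]`

`O=[C:3]1[CH2:9]/[C:7](=C\c2ncco2)[O:8]1>>O=[C:3]=[O:8].C(c1ncco1)=[C:7]=[CH2:9]`

The pair shown is made of two reactions of a single class: from left to right as drawn, a loss of carbon dioxide from a 4-alkylidene beta-lactone to an allene each time.

The trifluoromethoxy member and the oxazol-2-yl member have the same ring on the left-hand side: four atoms, C3, C9, C7 and O8, with a carbonyl oxygen on C3 and an exocyclic double bond from C7 to a methine carbon. On the right-hand side of each reaction stand two molecules, carbon dioxide and an allene. The carbon dioxide holds C3, its carbonyl oxygen and O8; the allene holds C7, C9 and the methine carbon, with C9 as its methylene end. In both members C9-C3 breaks and O8-C7 breaks. C3-O8 rises to a double bond, and C9-C7 rises to a double bond. The one changed group is the substituent on the methine carbon: in the trifluoromethoxy member it is the trifluoromethoxy group, bound through its oxygen, and in the oxazol-2-yl member it is the oxazol-2-yl group, a five-membered ring bound through the carbon between its nitrogen and its oxygen. On each side of the reaction this group sits on the methine carbon, the atom next to C7.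

The reaction energies compared come from the single level B3LYP-D3(BJ)/def2-SVP, for the gas phase; both reaction energies are defined alike: the difference between the separate, relaxed molecules of the two sides, with the left-hand side subtracted; a difference of 1.0 kcal/mol or less is too close to call; above that, the lower reaction energy is the more negative or less positive one; structures are not part of the comparison: reactants and products are those of B3LYP-D3(BJ)/def2-SVP, and so are the harmonic frequencies; in the free energies the temperature is 298.15 K and each molecule is an ideal gas at 1 atm; two product molecules have more free motion than the one reactant had, and only the free energy counts that gain of entropy. For the reaction energy in electronic energy the calculation returns 0.6 kcal/mol for the trifluoromethoxy member and 3.4 kcal/mol for the oxazol-2-yl member, so that the trifluoromethoxy member lies 2.8 kcal/mol lower. In free energy, -13.2 kcal/mol is computed as the reaction energy of the trifluoromethoxy member, -10.6 kcal/mol as that of the oxazol-2-yl member; the two differ by 2.6 kcal/mol, with the trifluoromethoxy member the lower. On paper, the oxazol-2-yl member's reaction forwards and the trifluoromethoxy member's backwards add up to an exchange, whose energy is the oxazol-2-yl member's reaction energy less the trifluoromethoxy member's. On going from electronic energy to free energy the reaction energy of the trifluoromethoxy member shifts by -13.8 kcal/mol, the one of the oxazol-2-yl member by -14.0 kcal/mol; with its sign, the difference is +2.8 kcal/mol before and +2.6 kcal/mol after the change, 0.2 kcal/mol apart. For this class the count runs over 40 pairs, which draw on 42 reactions: this change of the kind of energy shifts a reaction energy by 14.2 kcal/mol and the difference within a pair by 0.3 kcal/mol, median sizes; in eight pairs out of ten the difference changes by at most 0.6 kcal/mol; for the 20 pairs that can be ranked in electronic energy, the ranking in free energy is the same in 20, reversed in none and too close to call in none; that count includes this pair. On a further pair from this class, take the difference as it stands in electronic energy and use that value in free energy: eight pairs out of ten stay within 0.6 kcal/mol; in 20 of the 20 ranked pairs the lower member stays the same; for a single reaction energy the median shift is 14.2 kcal/mol, two times the difference's 0.3 kcal/mol or more; whether the harmonic treatment is right in itself, these counts do not say. This pair's own difference changes by 0.2 kcal/mol between the two settings, within the rule's 0.6 kcal/mol; the trifluoromethoxy member stays the lower member, in electronic energy and in free energy.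

How often such an estimate holds was counted on some computed cases of the class; for further cases it may hold less often.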